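`[RhH2+:3]<-1(<-[CH2:1]=[CH:4]1CNC(N1[C@H](c2ccc(F)cc2)CC(=N1)c1ccccc1)=S)(<-[OH]C)(<-[P:5](C)(C)C)<-[P:6](C)(C)C`

On both sides of this step the same arm hangs from C4: a methylene, a thiourea nitrogen, the thiocarbonyl, and a ring with two nitrogens that carries a fluorophenyl and a phenyl group. C4 also stays attached to Rh3, and a second hydride remains on the metal. Here is the step.

`[RhH2+:3]<-1(<-[CH2:1]=[CH:4]1CNC(N1[C@H](c2ccc(F)cc2)CC(=N1)c1ccccc1)=S)(<-[OH]C)(<-[P:5](C)(C)C)<-[P:6](C)(C)C>>[RhH+:3](<-[OH]C)(<-[P:6](C)(C)C)([C@@H:4]([CH3:1])CNC(N1N=C(c2ccccc2)C[C@H]1c1ccc(cc1)F)=S)<-[P:5](C)(C)C`

What happens here is a hydride shift from a cationic rhodium dihydride to the end carbon of a bound alkene. Arrows in the drawing mark ligand atoms that lend electrons to the metal, and neighbouring carbons with arrows are held side-on as one unit. Both energies and geometries are those of a neural network potential named OrbMol v2. What sits on the metal? The ligands on Rh3 at the start include two trimethylphosphine ligands and methanol. The whole is a cation with one charge, taken without a counterion. The alkene starts lined up with the bond from Rh3 to H3, so no turn is in the barrier.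

The forecaster, who saw the drawing, the kind of step and a note on the starting form and no number, took the metal for an electron-poor cationic centre that held its terminal alkene fairly weakly and its hydrides in a strongly activated state. It reasoned that the compact, strongly donating phosphines left room and helped the hydride migrate, while methanol, a weak and labile donor, neither crowded nor restrained the metal. It sent H3 to the unsubstituted end, leaving a secondary alkyl that was a little more crowded than the linear option yet still accessible. With little reorganisation needed, it pictured a short sliding shift and a low barrier. It then weighed a strong carbon-hydrogen bond and a metal-carbon bond gained against a weak side-on hold and a metal-hydrogen bond lost, and against an open site that only a beta-agostic contact or the nearby sulfur could partly fill, and it settled on a moderately downhill step. A low barrier on a downhill path pointed it to a fairly early saddle point, with the metal-hydrogen bond stretched only a little.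

OrbMol v2 approximates ωB97M-V/def2-TZVPD; a small network trained at that level on like steps corrected the electronic energies. What does the climb cost? Gas-phase electronic energy is meant, counted from the first minimum. You cross a 2.0 kcal/mol barrier. The barrier is that of a single starting conformer. The forecast of 7.5 kcal/mol for the barrier proved 5.5 kcal/mol too high. The step ends 3.9 kcal/mol below its start. The ledger also holds 5.9 kcal/mol for the reverse step. On the end minus the start the forecaster said -6.0 kcal/mol, which is 2.1 kcal/mol too low. In one direction, forward or back, the barrier is near the error of the method. Zero-point energy is missing from the electronic energies, and a hydrogen moves in this step.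

Where do the atoms go? C1-H3 forms, and Rh3-H3 and Rh3-C1 pass into an agostic contact. Rh3-H3 is 1.61 Å at the top, against 1.56 Å at the outset and 1.83 Å at the finish. The guess for Rh3-H3 in the transition state, 1.65 Å, proved 0.04 Å too long. At the top Rh3-C1 reads 2.23 Å; it is 2.28 Å at the outset and 2.31 Å at the finish. At the outset C4-C1 is 1.38 Å, at the top 1.42 Å, at the finish 1.50 Å. At the top Rh3-C4 is 2.19 Å, at the finish 2.09 Å. Rh3-P5 passes from 2.39 Å through 2.34 Å at the top to 2.24 Å. At the finish C1-H3 is 1.19 Å. At the end H3 and C1 are held by Rh3 in an agostic contact that is not drawn. The saddle-point length of C1-H3 is left out, as the method fixes it less well. Forms with the ligands rearranged were not computed. This is one step of the cycle, from a complex taken as already formed.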